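`CCC[C:2](=[CH2:8])[CH2:6][O:5][C:1](OC)=[CH2:7]`

Ring first: at the saddle point the reacting atoms C1, O5, C6, C2, C8 and C7 close a ring of six, and the calculation finds it in the boat shape. Here is where those atoms come from. The reactant is `CCC[C:2](=[CH2:8])[CH2:6][O:5][C:1](OC)=[CH2:7]`. C1 carries a methoxy group, a terminal methylene C7 and the oxygen O5. O5 is tied through the methylene C6 to C2, and C2 carries the propyl chain and the other terminal methylene, C8. So the chain from C7 to C8 runs through C1, O5, C6 and C2, with a double bond at each end.

What has to happen to reach `CCC[C:2]([CH2:8][CH2:7][C:1](OC)=[O:5])=[CH2:6]`? One bond forms and one bond breaks. C7-C8 is the new bond between the two methylene ends. O5-C6 breaks. The other four ring bonds swap character. C1-O5 rises to a double bond, which gives the carbonyl of the methyl ester. C6-C2 rises to a double bond, so C6 ends up as the new terminal methylene. C7-C1 drops to a single bond. C2-C8 drops to a single bond. The propyl chain and the methoxy group are carried along unchanged.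

Note to self on conventions: what follows is electronic energy at B3LYP-D3(BJ)/def2-SVP in the gas phase wherever nothing else is named, with each barrier counted from the reactant at its lowest located minimum. The saddle point and the minima on both sides were optimised at that level; the other levels are single points on those structures.

Questions to keep open while reading on. How high is the barrier at the level of the geometries? What does each of the other levels make of it? And what does the reaction energy come to?

For the starting level, the climb comes out as a 23.3 kcal/mol barrier in electronic energy above the reactant at its lowest located minimum at B3LYP-D3(BJ)/def2-SVP in the gas phase. The step ends with a reaction energy in electronic energy between the separate, relaxed molecules of the two sides at B3LYP-D3(BJ)/def2-SVP in the gas phase that comes to -36.8 kcal/mol.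

Now the other level with the same basis set. As for the shift, going from B3LYP-D3(BJ)/def2-SVP to PBE0-D3(BJ)/def2-SVP//B3LYP-D3(BJ)/def2-SVP, in electronic energy in the gas phase, raises the barrier, counted from the reactant at its lowest located minimum, by 3.3 kcal/mol. For the two sides I have a reaction energy in electronic energy between the separate, relaxed molecules of the two sides at PBE0-D3(BJ)/def2-SVP//B3LYP-D3(BJ)/def2-SVP in the gas phase that comes to -38.3 kcal/mol.

Next the two levels that share a functional. Going from B3LYP-D3(BJ)/def2-SVP to M06-2X/6-31G(d)//B3LYP-D3(BJ)/def2-SVP, in electronic energy in the gas phase, raises the barrier, counted from the reactant at its lowest located minimum, by 6.6 kcal/mol. Going from B3LYP-D3(BJ)/def2-SVP to M06-2X/6-311+G(d,p)//B3LYP-D3(BJ)/def2-SVP, in electronic energy in the gas phase, raises the barrier, counted from the reactant at its lowest located minimum, by 6.1 kcal/mol.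

Then the two range-separated ones. Going from B3LYP-D3(BJ)/def2-SVP to ωB97X-D/6-311+G(d,p)//B3LYP-D3(BJ)/def2-SVP, in electronic energy in the gas phase, raises the barrier, counted from the reactant at its lowest located minimum, by 4.0 kcal/mol. Going from B3LYP-D3(BJ)/def2-SVP to ωB97M-V/def2-TZVP//B3LYP-D3(BJ)/def2-SVP, in electronic energy in the gas phase, raises the barrier, counted from the reactant at its lowest located minimum, by 5.5 kcal/mol.

All six barriers side by side, for looking up: keeping the structures of the saddle point and of the minima on both sides as B3LYP-D3(BJ)/def2-SVP gave them, the barrier in electronic energy above the reactant at its lowest located minimum in the gas phase is 23.3 kcal/mol at B3LYP-D3(BJ)/def2-SVP, 29.4 kcal/mol at M06-2X/6-311+G(d,p), 30.0 kcal/mol at M06-2X/6-31G(d), 26.7 kcal/mol at PBE0-D3(BJ)/def2-SVP, 28.8 kcal/mol at ωB97M-V/def2-TZVP and 27.3 kcal/mol at ωB97X-D/6-311+G(d,p).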